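`F[C:5]([CH:7]=[CH2:4])=[CH2:8].O=C/[CH:3]=[CH:9]/c1ccco1>>O=C[C@H:3]1[CH2:8][C:5](F)=[CH:7][CH2:4][C@@H:9]1c1ccco1`

`F[C:5]([CH:7]=[CH2:4])=[CH2:8].O=C/[CH:3]=[CH:9]/C(F)(F)F>>O=C[C@H:3]1[CH2:8][C:5](F)=[CH:7][CH2:4][C@@H:9]1C(F)(F)F`

Each of the two reactions drawn here, read from left to right, is a Diels-Alder reaction.

The single change between the two structures is the group on C9: the 2-furyl member bears a furan ring, joined through the ring carbon next to the ring oxygen, and the trifluoromethyl member bears a carbon with three fluorine atoms. Both members share one diene, a chain of four carbons, C8, C5, C7 and C4, with double bonds C5-C8 and C4-C7 and a fluorine atom on C5. The dienophile in each is an unsaturated aldehyde: a formyl group on C3, a double bond C9-C3, and the varied group on C9, trans to the formyl group across that double bond. Two bonds form in each reaction, C4-C9 and C8-C3, and no pair of bonded atoms is parted. C4-C7, C5-C8 and C9-C3 each drop to a single bond, and C7-C5 rises to a double bond. The varied group stands directly on C9, an atom that gains a bond. Each product is a six-membered carbocycle with a ring double bond C7-C5, fluorine on C5, the formyl group on C3 and the varied group on the neighbouring ring atom C9.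

Either member's barrier starts from the separated molecules; a gap is called only where it is larger than 1.0 kcal/mol; the level B3LYP-D3(BJ)/def2-SVP and the gas phase hold for every barrier here; no structure is optimised anew for the other kind of energy: geometries and harmonic frequencies are those of B3LYP-D3(BJ)/def2-SVP; a free energy here means 298.15 K and an ideal gas at 1 atm for every molecule; at the saddle point the two molecules move as one: of two molecules' translation and rotation only one molecule's is left, and the free energy counts that loss where the electronic energy does not.

In electronic energy one finds a barrier of 14.3 kcal/mol for the 2-furyl member and of 7.5 kcal/mol for the trifluoromethyl member; the trifluoromethyl member's is the lower by 6.8 kcal/mol.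

The barriers in free energy are 29.3 kcal/mol for the 2-furyl member and 23.0 kcal/mol for the trifluoromethyl member; between the two lies a gap of 6.3 kcal/mol, the trifluoromethyl member being the lower.

Between electronic energy and free energy the two barriers move by +15.0 kcal/mol (the 2-furyl member) and +15.5 kcal/mol (the trifluoromethyl member); taken as the trifluoromethyl member's barrier less the 2-furyl member's, the gap is -6.8 kcal/mol in electronic energy and -6.3 kcal/mol in free energy, a move of 0.5 kcal/mol.

Taking the counted pairs of the class together, 3,505 pairs of 3,749 reactions, the sizes of the moves have these medians: 15.0 kcal/mol for a barrier, 0.3 kcal/mol for a gap; for eight of ten gaps the move is 0.7 kcal/mol or less; of the 2,051 pairs whose gap is called in electronic energy, the order is kept in free energy by 1,832, turned round by 1 and too close to call for 218; this pair is one of those counted.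

When a further pair of the class is taken up, the gap in free energy is usually found within 0.7 kcal/mol of the gap in electronic energy; against a gap's 0.3 kcal/mol, a barrier's own median move is 15.0 kcal/mol: twice as much or more; what is counted is how the change of the kind of energy carries through a pair, not the error of the harmonic treatment.

Here the gap moves by 0.5 kcal/mol and so lies within the 0.7 kcal/mol that eight of ten keep; and the order stands: the lower barrier is the trifluoromethyl member's in electronic energy and in free energy.

How often such an estimate holds was counted on some computed cases of the class; for further cases it may hold less often.

The electronic barriers are better taken from ωB97M-V/def2-TZVP, which on the same geometries gives 19.9 kcal/mol for the 2-furyl member and 14.9 kcal/mol for the trifluoromethyl member.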